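What does exchanging the methoxymethyl group of `[CH:3]#[N+:6][CH2-:1].COC[C:7]#[CH:5]>>COC[C:7]1=[CH:5][CH:3]=[N:6][CH2:1]1` for the ethoxy group of `[CH:3]#[N+:6][CH2-:1].CCO[C:7]#[CH:5]>>CCO[C:7]1=[CH:5][CH:3]=[N:6][CH2:1]1` do to the barrier and to the transition state?

Start with the drawn structures. Both reactions share the partner `[CH:3]#[N+:6][CH2-:1]`, and the two alkynes are `[CH:5]#[C:7]COC` and `[CH:5]#[C:7]OCC`. The group that varies stands on C7, an atom that gains a bond, to C1. It therefore sits directly on a reacting atom. The other alkyne carbon, C5, carries one hydrogen in both members and gains a bond to C3. In the methoxymethyl member a methylene carbon lies between C7 and the oxygen; in the ethoxy member the oxygen is bonded to C7 directly. Two bonds form, C1-C7 and C3-C5, so a ring closes that holds C1, C3, C5, C7 and N6.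

Three things are open. How high is the barrier in each member? Which new bond has come further at the transition state? And where does the step end?

Here the level is ωB97M-V/def2-TZVP//B3LYP-D3(BJ)/def2-SVP in the gas phase, energies are told in electronic energy and a barrier is measured from the separated molecules, save where something else is named. For this pair, going from the methoxymethyl member to the ethoxy member raises the barrier in electronic energy above the separated molecules at ωB97M-V/def2-TZVP//B3LYP-D3(BJ)/def2-SVP in the gas phase by 1.4 kcal/mol, from 7.8 kcal/mol to 9.2 kcal/mol.

Next come the transition states, one member at a time. Bond orders are Wiberg bond orders in the IAO basis, at B3LYP-D3(BJ)/def2-SVP. The group stands on C7. The bond to ask about next is C1-C7, which ends on that carbon, and then C3-C5, which ends on the carbon bearing hydrogen. Has either of them come further at the saddle point? In the methoxymethyl member, C3-C5 and C1-C7 are about equally far along at the transition state of the methoxymethyl member. In the ethoxy member, C1-C7 and C3-C5 are about equally far along at the transition state of the ethoxy member.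

How do the two members compare in the progress of these bonds? The two members are about the same in the mean share of their change in bond order that the two forming bonds have made, the share of its change in bond order that C3-C5 has made and the share of its change in bond order that C1-C7 has made, all at the transition state.

How evenly do the two bonds change in each member? The synchronicity at the transition state of the ethoxy member, 0.88, is smaller than that at the transition state of the methoxymethyl member, 0.99.

Where on the path does the saddle point lie? The transition state is early in both members.

The step ends at the ring, with the varied group still on C7 and C7 now bonded to C1. How do the two ends of the path compare? The reaction energy in electronic energy between the separate, relaxed molecules of the two sides at ωB97M-V/def2-TZVP//B3LYP-D3(BJ)/def2-SVP in the gas phase for the methoxymethyl member, -96.6 kcal/mol, is higher than that for the ethoxy member, -106.6 kcal/mol.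

What do the two members show at the level used for the geometries? The barrier in electronic energy above the separated molecules at B3LYP-D3(BJ)/def2-SVP in the gas phase for the methoxymethyl member, 5.4 kcal/mol, is lower than that for the ethoxy member, 7.3 kcal/mol.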